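What do the two sides of `CC(=O)[C:6]#[N+:2][N-:8]C.C[C:1]#[C:9]Br>>CC(=O)[c:6]1[n:2][n:8](C)[c:1](C)[c:9]1Br` look like, and which bonds between the labelled atoms are new?

Let us start with the groups at the reacting atoms. One molecule, `C[N-:8][N+:2]#[C:6]C(C)=O`, has C6, N2 and N8 in a row, with an acetyl group on C6 and a methyl group on N8. N2 carries the formal positive charge, N8 carries the formal negative charge, and C6-N2 is drawn as a triple bond. The other molecule, `C[C:1]#[C:9]Br`, has its triple bond between C1 and C9, with a methyl group on C1 and a bromine atom on C9. As drawn, from left to right, this step is a 1,3-dipolar cycloaddition of a nitrile imine to an alkyne.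

The product side is one molecule, `CC(=O)[c:6]1[n:2][n:8](C)[c:1](C)[c:9]1Br`. It holds two new bonds: C6-C9 forms between the carbon with the acetyl group and the carbon with the bromine atom, and N8-C1 forms between the nitrogen with the methyl group and the carbon with the other methyl group. The new bonds close a ring of five atoms, three carbons and two nitrogens. What is gone is the pair of triple bonds: with the ring drawn in alternating form, C6-N2 drops to a double bond and C9-C1 drops to a double bond. The formal charges on N2 and N8 are gone as well.

The two levels differ in how the energy is computed, not in the structures: the geometries are those of B3LYP-D3(BJ)/def2-SVP; each reaction energy is taken between the separate, relaxed molecules of the two sides; electronic energies in the gas phase are used throughout. The reaction energy of this step is -115.0 kcal/mol at B3LYP-D3(BJ)/def2-SVP, -106.4 kcal/mol at B3LYP-D3(BJ)/def2-TZVP; that is a shift of +8.6 kcal/mol. Within the class, over 384 counted steps, shifts run from +7.9 kcal/mol to +10.2 kcal/mol in eight cases of ten, with a median of +8.7 kcal/mol; this step is among those counted and lies inside that span. With a further step of this class in hand, the class's rule gives that step's reaction energy at B3LYP-D3(BJ)/def2-TZVP as the one at B3LYP-D3(BJ)/def2-SVP plus 8.7 kcal/mol; 1.5 kcal/mol is the margin (how far that span reaches from its median); the margin tells how well the one level can stand in for the other in this class, not how accurate either is. For this step the rule yields -115.0 kcal/mol plus 8.7 kcal/mol, that is -106.3 kcal/mol, against -106.4 kcal/mol at B3LYP-D3(BJ)/def2-TZVP; the two values lie 0.1 kcal/mol apart, inside the margin.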